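The question is how high the barrier of `CC(C)[C:3]#[N+:7][O-:5].CN(C)[C:4]#[N:6]>>CC(C)[c:3]1[n:7][o:5][c:4](N(C)C)[n:6]1` stands at each level of theory applied to its optimised structures, and how far each of those barriers lies from the one at the level of the optimisation.

Two bonds have to be made, C3-N6 and O5-C4, and the drawing shows nothing that has to break outright. C3 carries the isopropyl group and is triply bonded to N7, which bears the formal positive charge and holds O5, the oxygen with the formal negative charge. C4 carries the dimethylamino group and is triply bonded to N6. C3-N7 and N6-C4 stand as triple bonds on the left and as ring bonds on the right. The new bonds join the chain of C3, N7 and O5 to the pair C4 and N6, so the product has a five-membered ring, and both formal charges are gone from it.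

The step drawn here, read from left to right, is a 1,3-dipolar cycloaddition of a nitrile oxide to a cyano group.

The saddle point and the minima on both sides were optimised at B3LYP-D3(BJ)/def2-SVP, and every other level is a single point on those structures. What barrier does each level give, and what reaction energy? How far does each barrier lie from the one at the level of the optimisation?

Energies are given in electronic energy at B3LYP-D3(BJ)/def2-SVP in the gas phase and a barrier is counted from the separated molecules, unless something else is named. The reference for all that comes next is a barrier of 8.4 kcal/mol above the separated molecules, in electronic energy at B3LYP-D3(BJ)/def2-SVP in the gas phase. The next single point changes the basis set alone. It comes to a barrier of 11.3 kcal/mol above the separated molecules, in electronic energy at B3LYP-D3(BJ)/def2-TZVP//B3LYP-D3(BJ)/def2-SVP in the gas phase. Then a second functional enters, with one basis set. Here the calculation gives a barrier of 10.7 kcal/mol above the separated molecules, in electronic energy at M06-2X/6-31G(d)//B3LYP-D3(BJ)/def2-SVP in the gas phase. A third functional is taken with two basis sets in turn. Its first single point yields a barrier of 11.9 kcal/mol above the separated molecules, in electronic energy at ωB97X-D/def2-SVP//B3LYP-D3(BJ)/def2-SVP in the gas phase. Its second yields a barrier of 14.6 kcal/mol above the separated molecules, in electronic energy at ωB97X-D/def2-TZVP//B3LYP-D3(BJ)/def2-SVP in the gas phase.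

Now the reaction energies, taken in the same order of levels. The step as drawn has a -65.7 kcal/mol reaction energy between the separate, relaxed molecules of the two sides, in electronic energy at B3LYP-D3(BJ)/def2-SVP in the gas phase. With the changed basis set the figure is a -58.8 kcal/mol reaction energy between the separate, relaxed molecules of the two sides, in electronic energy at B3LYP-D3(BJ)/def2-TZVP//B3LYP-D3(BJ)/def2-SVP in the gas phase. The second functional brings a -72.3 kcal/mol reaction energy between the separate, relaxed molecules of the two sides, in electronic energy at M06-2X/6-31G(d)//B3LYP-D3(BJ)/def2-SVP in the gas phase. The third functional brings a -72.1 kcal/mol reaction energy between the separate, relaxed molecules of the two sides, in electronic energy at ωB97X-D/def2-SVP//B3LYP-D3(BJ)/def2-SVP in the gas phase. Its other basis set brings a -65.6 kcal/mol reaction energy between the separate, relaxed molecules of the two sides, in electronic energy at ωB97X-D/def2-TZVP//B3LYP-D3(BJ)/def2-SVP in the gas phase.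

What remains is the distance of each barrier from the reference, again in the same order. For the change of basis set, set against B3LYP-D3(BJ)/def2-SVP, B3LYP-D3(BJ)/def2-TZVP//B3LYP-D3(BJ)/def2-SVP raises the barrier, counted from the separated molecules, by 2.9 kcal/mol; both barriers are in electronic energy in the gas phase. For the second functional, set against B3LYP-D3(BJ)/def2-SVP, M06-2X/6-31G(d)//B3LYP-D3(BJ)/def2-SVP raises the barrier, counted from the separated molecules, by 2.3 kcal/mol; both barriers are in electronic energy in the gas phase. For the third functional with its first basis set, set against B3LYP-D3(BJ)/def2-SVP, ωB97X-D/def2-SVP//B3LYP-D3(BJ)/def2-SVP raises the barrier, counted from the separated molecules, by 3.5 kcal/mol; both barriers are in electronic energy in the gas phase. With its second basis set, set against B3LYP-D3(BJ)/def2-SVP, ωB97X-D/def2-TZVP//B3LYP-D3(BJ)/def2-SVP raises the barrier, counted from the separated molecules, by 6.2 kcal/mol; both barriers are in electronic energy in the gas phase.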